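Take nothing on trust and read the drawing: `C(/C=C/c1ccccc1)/[CH:5]=[C:9]([O:7][CH2:6][CH:4]=[CH2:1])/C(C#N)=C/c1ccc(c(c1)O)O>>c1(O)cc(ccc1O)/C=C(\C#N)[C:9]([C@@H:5](C/C=C/c1ccccc1)[CH2:1][CH:4]=[CH2:6])=[O:7]`. C9 carries O7, is double-bonded to C5, and bears a further alkene carbon. That carbon holds the cyano group, and its double-bond partner holds a phenyl ring with two hydroxyl groups. C5 has one hydrogen and a methylene group, and that methylene is joined to a carbon-carbon double bond whose other carbon bears a phenyl ring. O7 is tied to C6, a methylene; next to C6 stands C4, double-bonded to the terminal methylene carbon C1.

What has to change between the two sides? C1-C5 forms and C6-O7 breaks. In the same step, C9-C5 becomes single, O7-C9 becomes a double bond, C4-C6 turns into a double bond and C1-C4 becomes single. The reaction is the Claisen rearrangement of an allyl enol ether.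

The drawing stops there, and a sceptic has to ask for the rest. How long are the two bonds where each is drawn, how long at the transition state, how far has each changed there, and what is the barrier?

Where each bond is drawn, the computation returns C6-O7 at 1.44 Å at the start of the path and C1-C5 measuring 1.55 Å in the path's last minimum. And at the transition state? The optimised structure has 2.23 Å for C1-C5 and 1.87 Å for C6-O7 in the transition structure.

Lengths give one measure; what do the bond orders say? For these numbers, the Wiberg bond orders come from GFN2-xTB. The computed values are a bond order of 0.33 for C1-C5 in the transition state and a bond order of 0.48 for C6-O7. What of C4-C6 and C1-C4? Those two come to a bond order of 1.36 for C4-C6 and a bond order of 1.55 for C1-C4. And C9-C5 with O7-C9? Here the figures are a bond order of 1.42 for C9-C5 and a bond order of 1.34 for O7-C9.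

Energy comes in only now, and the open question is the height of the climb. For that answer, numbers mean gas-phase electronic energy, counted from the minimum on the reactant side, unless noted. The origin of both energies and geometries is the neural network potential OrbMol v2. Over this step the calculation finds a 25.1 kcal/mol barrier. Where does the product stand? The step comes out with a reaction energy that comes to -23.1 kcal/mol between the minima at either end. The path was traced from a single initial conformer. The potential imitates ωB97M-V with def2-TZVPD. A fit to DFT on like steps lowered the energy of the saddle point by three tenths of a kcal/mol.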